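What sits at the reacting atoms of `CC(C)/[CH:7]=[S+:1]/[O-:3].C[C:9](C)=[CH:2]CC#N>>CC(C)[C@@H:7]1[S:1][O:3][C@H:2](CC#N)[C:9]1(C)C`? In the sulfine, C7 bears an isopropyl group and one hydrogen and is double-bonded to S1, and S1 bears O3. As drawn, S1 has a formal positive charge and O3 a formal negative charge, and neither atom bears anything else. In the alkene, C9 bears two methyl groups and is double-bonded to C2. C2 bears one hydrogen and a cyanomethyl group, in which a methylene group links the cyano group to C2.

As drawn, from left to right, this step is a 1,3-dipolar cycloaddition of a sulfine (a thiocarbonyl oxide) to an alkene.

Which new bonds does the step make? Two bonds form. C7-C9 joins the carbon end of the sulfine to the alkene carbon with the two methyl groups, and O3-C2 joins the oxygen end of the sulfine to the alkene carbon with the cyanomethyl group.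

What happens to the drawn double bonds? C7-S1 drops to a single bond, and C9-C2 drops to a single bond. The formal charges on S1 and O3 are absent from the drawn product.

What shape do the reacting atoms take at the saddle point? There they form a ring of five atoms, and the transition state is endo.

What is new in the product? The product `CC(C)[C@@H:7]1[S:1][O:3][C@H:2](CC#N)[C:9]1(C)C` has a five-membered ring that contains sulfur and oxygen side by side. C9 now bears four carbons, and C7 and C2 are stereocentres as drawn, with the isopropyl group on C7 and the cyanomethyl group on C2.

Barriers from the separated molecules, in electronic energy, in the gas phase, on geometries optimised at B3LYP-D3(BJ)/def2-SVP.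

+10.0 kcal/mol: by so much this step's barrier moves from B3LYP-D3(BJ)/def2-SVP, 8.4 kcal/mol, to B3LYP-D3(BJ)/def2-TZVP, 18.4 kcal/mol.

The 423 steps of its class computed alike show +9.3 kcal/mol in the median for that change, eight of ten between +7.8 kcal/mol and +11.0 kcal/mol: this step lies inside that span.

For a next step of this class computed alike: add the class's median to the barrier at B3LYP-D3(BJ)/def2-SVP and allow for 1.7 kcal/mol: so near the sum came to the barrier at B3LYP-D3(BJ)/def2-TZVP in eight of ten or more of these steps.

Tried on this step: 17.7 kcal/mol expected, 18.4 kcal/mol found at B3LYP-D3(BJ)/def2-TZVP: off by 0.7 kcal/mol, inside the allowance.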